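How high is the barrier of the step `Br[C:5]#[N+:6][O-:2].C[C:3](C1CC1)=[CH2:8]>>C[C@:3]1(C2CC2)[O:2][N:6]=[C:5](Br)[CH2:8]1` at the level of its geometry and at two other levels?

Two bonds have to be made: C5-C8 and O2-C3. The drawing shows no connection between atoms cut. C8-C3 drops to a single bond, and C5-N6, drawn triple in `[O-:2][N+:6]#[C:5]Br`, stands as a double bond in `C[C@@:3]1(C2CC2)[CH2:8][C:5](Br)=[N:6][O:2]1`. In `[O-:2][N+:6]#[C:5]Br`, N6 carries a formal positive charge and O2 a formal negative one; in `C[C@@:3]1(C2CC2)[CH2:8][C:5](Br)=[N:6][O:2]1` neither formal charge remains. C5 bears the bromine on both sides. C8 is the methylene end of `[CH2:8]=[C:3](C)C1CC1`, and C3 bears the methyl and cyclopropyl groups. In the product, O2, N6, C5, C8 and C3 make up a ring of five atoms.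

The step drawn here, read from left to right, is a 1,3-dipolar cycloaddition of a nitrile oxide to an alkene.

The saddle point and the minima on both sides were optimised at B3LYP-D3(BJ)/def2-SVP. At the saddle point, the reacting atoms form a ring of five atoms. How high does that saddle point stand above the separated molecules at the level of the optimisation? What does a single point at each other level do to that number? And what reaction energy belongs to each level?

Throughout, the level is B3LYP-D3(BJ)/def2-SVP in the gas phase, the energies are given in electronic energy and a barrier is counted from the separated molecules, unless something else is named.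

Two further levels enter as single points on the optimised structures, and the shifts come ahead of the barriers. In electronic energy in the gas phase, the change from B3LYP-D3(BJ)/def2-SVP to M06-2X/def2-TZVP//B3LYP-D3(BJ)/def2-SVP raises the barrier, counted from the separated molecules, by 7.8 kcal/mol. Next, in electronic energy in the gas phase, the change from B3LYP-D3(BJ)/def2-SVP to ωB97X-D/def2-TZVP//B3LYP-D3(BJ)/def2-SVP raises the barrier, counted from the separated molecules, by 6.7 kcal/mol.

As for the height of the saddle point itself, the barrier in electronic energy above the separated molecules in the gas phase, always with the saddle point and the minima on both sides as optimised at B3LYP-D3(BJ)/def2-SVP, comes to 4.2 kcal/mol at B3LYP-D3(BJ)/def2-SVP, 12.0 kcal/mol at M06-2X/def2-TZVP and 10.9 kcal/mol at ωB97X-D/def2-TZVP.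

What separates the two sides of the step? The optimised minima carry a reaction energy that comes to -54.7 kcal/mol in electronic energy between the separate, relaxed molecules of the two sides at B3LYP-D3(BJ)/def2-SVP in the gas phase. The single points on them give a reaction energy that comes to -57.7 kcal/mol in electronic energy between the separate, relaxed molecules of the two sides at M06-2X/def2-TZVP//B3LYP-D3(BJ)/def2-SVP in the gas phase and a reaction energy that comes to -56.4 kcal/mol in electronic energy between the separate, relaxed molecules of the two sides at ωB97X-D/def2-TZVP//B3LYP-D3(BJ)/def2-SVP in the gas phase.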